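Start with what sits on the reacting atoms in `c1ccc(C/[CH:8]=[S+:4]/[O-:9])cc1.FC(F)(F)[C:3]#[C:6]C(F)(F)F>>FC(F)(F)[C:3]1=[C:6](C(F)(F)F)[O:9][S:4][C@H:8]1Cc1ccccc1`. C8 carries a benzyl group and one hydrogen, and it is double-bonded to the positively charged sulfur S4. S4 in turn holds the negatively charged oxygen O9. C3 and C6 are the two ends of a triple bond, and each carries a trifluoromethyl group. The new bonds are C8-C3 and O9-C6. C8-S4 drops to a single bond, and C3-C6 drops to a double bond. The product has a five-membered ring.

The step drawn here, read from left to right, is a 1,3-dipolar cycloaddition of a sulfine (a thiocarbonyl oxide) to an alkyne.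

The forecaster reasoned that the trifluoromethyl groups made the alkyne strongly electron-poor and that the sulfine was the electron-rich partner. A small orbital gap between the two should then keep the barrier low. Swapping a triple bond for a double bond plus two new single bonds should make the step strongly downhill. The forecaster judged that the sulfur-oxygen link in the ring would be somewhat weak, and that it would moderate the gain without cancelling it.

Now for the numbers. Unless something else is named, an energy here is an electronic energy at ωB97M-V/def2-TZVP on geometries from B3LYP-D3(BJ)/def2-SVP in the gas phase, and a barrier is counted from the separated molecules. In the calculation, the sulfine and the alkyne face a barrier of 12.3 kcal/mol in electronic energy above the separated molecules at ωB97M-V/def2-TZVP//B3LYP-D3(BJ)/def2-SVP in the gas phase. The blind forecast of 13.0 kcal/mol for the barrier in electronic energy above the separated molecules at ωB97M-V/def2-TZVP//B3LYP-D3(BJ)/def2-SVP in the gas phase was 0.7 kcal/mol too high, which counts as a hit.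

Where the count starts changes the number. The two partners, once they have come together, face a barrier of 17.8 kcal/mol in electronic energy above the complex of the two partners at ωB97M-V/def2-TZVP//B3LYP-D3(BJ)/def2-SVP in the gas phase. Counted from the complex of the two partners the barrier in electronic energy at B3LYP-D3(BJ)/def2-SVP in the gas phase is 8.9 kcal/mol higher than counted from the separated molecules. Keep basis-set superposition in mind: with a double-zeta basis, partners that sit close use each other's basis functions, so the complex and the saddle point both come out a few kcal/mol too low relative to the separated molecules.

Next, keep the structures as they are and change only the method. On the geometries optimised at B3LYP-D3(BJ)/def2-SVP, the saddle point's and those of the minima on both sides, the barrier in electronic energy above the separated molecules in the gas phase comes to 2.1 kcal/mol at B3LYP-D3(BJ)/def2-SVP, 2.6 kcal/mol at B3LYP-D3(BJ)/6-31G(d), 11.4 kcal/mol at B3LYP-D3(BJ)/def2-TZVP, 12.9 kcal/mol at M06-2X/def2-TZVP and 12.3 kcal/mol at ωB97M-V/def2-TZVP.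

The shifts from the method used for the geometries are worth a look one at a time. First, in electronic energy in the gas phase, the change from B3LYP-D3(BJ)/def2-SVP to B3LYP-D3(BJ)/6-31G(d)//B3LYP-D3(BJ)/def2-SVP moves the barrier, counted from the separated molecules, by 0.5 kcal/mol, which counts as about the same. Next, in electronic energy in the gas phase, the change from B3LYP-D3(BJ)/def2-SVP to B3LYP-D3(BJ)/def2-TZVP//B3LYP-D3(BJ)/def2-SVP raises the barrier, counted from the separated molecules, by 9.3 kcal/mol. Then, in electronic energy in the gas phase, the change from B3LYP-D3(BJ)/def2-SVP to M06-2X/def2-TZVP//B3LYP-D3(BJ)/def2-SVP raises the barrier, counted from the separated molecules, by 10.8 kcal/mol.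

That leaves the question of where the step leads. The step delivers a -61.1 kcal/mol reaction energy in electronic energy between the separate, relaxed molecules of the two sides at ωB97M-V/def2-TZVP//B3LYP-D3(BJ)/def2-SVP in the gas phase. The blind forecast of -48.0 kcal/mol for the reaction energy in electronic energy between the separate, relaxed molecules of the two sides at ωB97M-V/def2-TZVP//B3LYP-D3(BJ)/def2-SVP in the gas phase was 13.1 kcal/mol too high. The path shows a -55.6 kcal/mol reaction energy in electronic energy between the minima at the two ends of the path at ωB97M-V/def2-TZVP//B3LYP-D3(BJ)/def2-SVP in the gas phase. The path also shows a -64.9 kcal/mol reaction energy in electronic energy between the minima at the two ends of the path at B3LYP-D3(BJ)/def2-SVP in the gas phase.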